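Which groups sit on or next to the reacting atoms in `C[C:12]1=[CH:11][CH:8]=[C:9](c2ccccn2)[CH2:3][CH2:5]1.[CH:13]#[CH:2]>>C[c:12]1[cH:11][cH:8][c:9](-c2ccccn2)[cH:3][cH:5]1.[CH2:13]=[CH2:2]`? As drawn, from left to right, this step is a transfer of two hydrogens from a cyclohexadiene to an alkyne, drawn as one step.

The cyclohexadiene `C[C:12]1=[CH:11][CH:8]=[C:9](c2ccccn2)[CH2:3][CH2:5]1` has a six-membered carbon ring. C3 and C5 are neighbouring methylene carbons joined by a single bond, and each carries two hydrogens: H3 is one of the pair on C3, H5 one of the pair on C5. The other ring neighbour of C3 is C9, which carries a pyridine ring, attached through the carbon beside the pyridine nitrogen. The other ring neighbour of C5 is C12, which carries a methyl group. C12-C11 and C8-C9 are the ring's two double bonds, linked by the single bond C11-C8. The alkyne `[CH:13]#[CH:2]` is ethyne: C13 and C2 share a triple bond, and each bears one hydrogen and no other group.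

Which bonds to hydrogen change? Two break, H3-C3 and C5-H5, and two form, H3-C13 and H5-C2. Each methylene carbon of the ring gives up one hydrogen, and each alkyne carbon takes one.

What is new in the products? In `C[c:12]1[cH:11][cH:8][c:9](-c2ccccn2)[cH:3][cH:5]1` the six ring carbons make up a benzene ring, and C3 and C5 each bear one hydrogen. The second product, `[CH2:13]=[CH2:2]`, is ethene: C13 and C2 share a double bond, and each bears two hydrogens.

On geometries from B3LYP-D3(BJ)/def2-SVP throughout: electronic energies in the gas phase, with barriers from the separated molecules. The barrier of this step: 32.1 kcal/mol at M06-2X/def2-TZVP; 32.4 kcal/mol at ωB97M-V/def2-TZVP; the move, +0.3 kcal/mol. In its class the 46 steps computed alike have a median move of 0.0 kcal/mol; eight of ten moves range from -0.4 kcal/mol to +0.6 kcal/mol: this step lies inside that span. A small median move, 0.0 kcal/mol: the allowance is what to mind; on a next step computed alike the M06-2X/def2-TZVP barrier and the class's median together estimate the barrier that ωB97M-V/def2-TZVP would give, allowance 0.6 kcal/mol: for eight of ten or more of the counted steps the allowance was enough. Left as they are, this step's two barriers are 0.3 kcal/mol apart; adding the median gives 32.1 kcal/mol and leaves 0.3 kcal/mol: within the allowance. This step belongs to the 46 steps counted.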